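`C[C@H:1]([CH2:2]CCC#N)[N+:5](C)(C)[O-:4]`

Notes for later. Three bonds to track: H2-O4 forms, H2-C2 breaks, C1-N5 breaks. The reaction as drawn: `C[C@H:1]([CH2:2]CCC#N)[N+:5](C)(C)[O-:4]>>C/[CH:1]=[CH:2]/CCC#N.C[N:5](C)[OH:4]`. As drawn, from left to right, this step is a Cope elimination.

Reading the left side, atom by atom. N5 carries two methyl groups, O4 and C1, and bears a formal positive charge. O4 is bonded to N5 alone and bears the formal negative charge. C1 is a stereocentre with a methyl group, one hydrogen, N5 and C2. C2 is a methylene carbon: it holds H2, one further hydrogen, and the chain that runs through two further methylene groups to the cyano group. Walking along the atoms from one reacting end to the other gives H2, C2, C1, N5, O4.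

Now the right side. C2-C1 rises to a double bond, and the cyano group at the end of the chain stays as drawn. The second product has N5 with its two methyl groups and O4, and O4 now holds the former H2. Both formal charges are gone, and the stereocentre at C1 is gone as well.

Two things are open, and I take them as they come along the path: the height of the top and its place. For these notes, energies are given in electronic energy at B3LYP-D3(BJ)/def2-SVP in the gas phase and a barrier is counted from the minimum at the reactant end of the path, unless something else is named. Also, the bond orders are of Wiberg's kind, in the IAO basis.

The path runs in one stage. Keep an eye on H2 and on C1-N5 going up. The point at 24% of the stretch of the path in which the bonds change has an electronic energy at B3LYP-D3(BJ)/def2-SVP in the gas phase of 8.8 kcal/mol above the minimum at the reactant end of the path, with 1.77 Å for H2-O4 (bond order 0.10), 1.12 Å for H2-C2 (0.83), 1.86 Å for C1-N5 (0.65).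

Now the top of the path, with H2 between C2 and O4. How high does it stand? Computed, the climb comes out as a 15.1 kcal/mol barrier at B3LYP-D3(BJ)/def2-SVP in the gas phase, in electronic energy, above the minimum at the reactant end of the path. Right beside it stands a 23.9 kcal/mol barrier at ωB97M-V/def2-TZVP//B3LYP-D3(BJ)/def2-SVP in the gas phase, in electronic energy, above the minimum at the reactant end of the path.

Where does the transition state lie along the stretch? 51% of the stretch of the path in which the bonds change lies before the transition state. And how far have H2-O4, H2-C2 and C1-N5 changed there? At the transition state the three forming and breaking bonds stand, on average, at 51% of their change in bond order; under 40% counts as early and over 60% as late, so it is central; the per cent of the stretch measures something else, the place on the way.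

Beyond the top, the same atoms: H2 and C1-N5 again. The point at 77% of the stretch of the path in which the bonds change has an electronic energy at B3LYP-D3(BJ)/def2-SVP in the gas phase of 4.8 kcal/mol above the minimum at the reactant end of the path, with 1.00 Å for H2-O4 (bond order 0.75), 1.80 Å for H2-C2 (0.10), 2.34 Å for C1-N5 (0.13). The path goes on beyond the point at 77% of that stretch: the energy there is still 11.9 kcal/mol above the minimum at the product end of the path. For the whole step the calculation has a reaction energy of -7.1 kcal/mol at B3LYP-D3(BJ)/def2-SVP in the gas phase, in electronic energy, between the minima at the two ends of the path.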